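Which way round does `C/C=C/C(F)(F)F` add to `CC(C)/C=[S+]/[O-]`, and what does each way look like at the transition state?

Let us begin at the fork. Every path sets out from the same two molecules, `CC(C)/[CH:5]=[S+:2]/[O-:4]` and `C/[CH:6]=[CH:8]/C(F)(F)F`. On one side, C5 carries the isopropyl group and is joined to S2, and S2 is joined to O4. On the other side, C6 carries the methyl group, C8 carries the trifluoromethyl group, and a double bond joins the two. Whichever way the molecules meet, a ring of five atoms closes: C5, S2, O4 and both alkene carbons.

What differs is the orientation. In one pair of paths the methyl-bearing carbon bonds to carbon: C5-C6 forms and O4-C8 forms, as in `CC(C)/[CH:5]=[S+:2]/[O-:4].C/[CH:6]=[CH:8]/C(F)(F)F>>CC(C)[C@H:5]1[S:2][O:4][C@H:8](C(F)(F)F)[C@H:6]1C`. In the other pair it bonds to oxygen: C5-C8 forms and O4-C6 forms, as in `CC(C)/[CH:5]=[S+:2]/[O-:4].C/[CH:6]=[CH:8]/C(F)(F)F>>CC(C)[C@H:5]1[S:2][O:4][C@H:6](C)[C@H:8]1C(F)(F)F`. On every path C5-S2 drops to a single bond, and C6-C8 drops to a single bond as well. Each orientation comes as an endo and an exo path, four paths in all: endo methyl-bearing carbon at carbon, exo methyl-bearing carbon at oxygen, exo methyl-bearing carbon at carbon and endo methyl-bearing carbon at oxygen. Endo and exo go by the alkene's methyl group here, and not by its trifluoromethyl group.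

Three questions are open. How long are the forming bonds at each transition state? How high is each barrier? How far has each bond come, and how is charge spread over the alkene carbons?

At each transition state the reacting atoms form a ring of five atoms. Start with the two paths that join C6 to C5. The optimised structures have C5-C6 at 2.19 Å and O4-C8 at 2.11 Å at the transition state of the endo methyl-bearing carbon at carbon path, and C5-C6 at 2.21 Å and O4-C8 at 2.13 Å at the transition state of the exo methyl-bearing carbon at carbon path. The other two paths join C6 to O4. Here the computed structures show C5-C8 at 2.28 Å and O4-C6 at 2.12 Å at the transition state of the endo methyl-bearing carbon at oxygen path, and C5-C8 at 2.28 Å and O4-C6 at 2.06 Å at the transition state of the exo methyl-bearing carbon at oxygen path.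

Now the heights. For these, what follows is electronic energy at ωB97M-V/def2-TZVP on geometries from B3LYP-D3(BJ)/def2-SVP in the gas phase wherever nothing else is named, with each barrier counted from the separated molecules. In rising order of the barrier in electronic energy above the separated molecules at ωB97M-V/def2-TZVP//B3LYP-D3(BJ)/def2-SVP in the gas phase: the endo methyl-bearing carbon at oxygen path, 17.6 kcal/mol, and the exo methyl-bearing carbon at oxygen path, 17.9 kcal/mol, about the same; the endo methyl-bearing carbon at carbon path, 21.7 kcal/mol, and the exo methyl-bearing carbon at carbon path, 22.4 kcal/mol, about the same. For the two paths at oxygen, the barrier in electronic energy above the separated molecules at ωB97M-V/def2-TZVP//B3LYP-D3(BJ)/def2-SVP in the gas phase of the exo methyl-bearing carbon at oxygen path and that of the endo methyl-bearing carbon at oxygen path lie 0.3 kcal/mol apart, which counts as about the same. On this pair, the endo methyl-bearing carbon at oxygen path and the exo methyl-bearing carbon at oxygen path lie too close to name a winner. Taking the two endo paths across the orientations, the barrier in electronic energy above the separated molecules at ωB97M-V/def2-TZVP//B3LYP-D3(BJ)/def2-SVP in the gas phase of the endo methyl-bearing carbon at oxygen path lies 4.1 kcal/mol below that of the endo methyl-bearing carbon at carbon path. Setting the exo path at carbon beside the endo path at oxygen, the barrier in electronic energy above the separated molecules at ωB97M-V/def2-TZVP//B3LYP-D3(BJ)/def2-SVP in the gas phase of the endo methyl-bearing carbon at oxygen path lies 4.8 kcal/mol below that of the exo methyl-bearing carbon at carbon path.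

What differs between the transition states themselves? Before we look, a word on terms: the charges are IAO charges and the bond orders are of Wiberg's kind, in the IAO basis, at B3LYP-D3(BJ)/def2-SVP. Across the series, the transition state is early in all four paths. For the two paths at oxygen, at the transition state of the endo methyl-bearing carbon at oxygen path, C5-C8 and O4-C6 are about equally far along, and at the transition state of the exo methyl-bearing carbon at oxygen path, O4-C6 and C5-C8 are about equally far along.

Which alkene carbon carries what charge? The calculation has a charge of -0.14 e on C6 at the transition state of the endo methyl-bearing carbon at carbon path and a charge of -0.12 e on C8. Its exo counterpart shows a charge of -0.14 e on C6 at the transition state of the exo methyl-bearing carbon at carbon path and a charge of -0.12 e on C8. Turning to the other orientation, the structures have a charge of -0.25 e on C8 at the transition state of the endo methyl-bearing carbon at oxygen path and a charge of -0.01 e on C6. Its exo counterpart shows a charge of -0.26 e on C8 at the transition state of the exo methyl-bearing carbon at oxygen path and a charge of 0.00 e on C6.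

Now the reaction energies. In rising order of the reaction energy in electronic energy between the separate, relaxed molecules of the two sides at ωB97M-V/def2-TZVP//B3LYP-D3(BJ)/def2-SVP in the gas phase: the endo methyl-bearing carbon at oxygen path, -39.1 kcal/mol; the exo methyl-bearing carbon at carbon path, -35.2 kcal/mol; the endo methyl-bearing carbon at carbon path, -33.4 kcal/mol; the exo methyl-bearing carbon at oxygen path, -32.3 kcal/mol. Does the reaction energy go along with the barrier here? Among the four paths, in two of the four pairs that differ in both, the lower barrier in electronic energy above the separated molecules at ωB97M-V/def2-TZVP//B3LYP-D3(BJ)/def2-SVP in the gas phase goes with the lower reaction energy between the separate, relaxed molecules of the two sides, in the other two with the higher: the two do not go one way together.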